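Which bonds does this step make and break, and what sits at its reacting atoms? On the left side, in `Fc1ccc(/[CH:5]=[CH:7]/[CH2:9][B:8]2OCCO2)cc1`, a para-fluorophenyl ring sits on C5 and a dioxaborolane ring sits on C9 through its boron atom B8, with C7 standing between C5 and C9. On the right side, in `Fc1ccc([C@H:5]([CH:7]=[CH2:9])[B:8]2OCCO2)cc1`, the aryl ring and the boron ring both sit on C5. The step drawn here, read from left to right, is a 1,3-borotropic shift of an allylboron compound.

The boron ring has five members: one boron atom, two oxygen atoms flanking it, and two carbon atoms that link the oxygen atoms. In the reactant, the double bond is drawn trans, with the aryl ring and C9 on opposite sides of it. C5 there holds three partners: the aryl ring, C7 and one hydrogen. C7 holds one hydrogen, and C9 is a methylene carbon. In the product, C5 holds four different partners: the aryl ring, boron, C7 and one hydrogen, and the drawing gives this carbon one defined configuration. C9 is now the terminal methylene carbon of a vinyl group. B8-C5 is the new bond on the product side, and B8-C9 is gone: boron passes from C9 to C5. C7-C5 drops to a single bond, and C9-C7 rises to a double bond.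

Electronic energies in the gas phase are used throughout; only the level of the energy changes: the geometries are those of B3LYP-D3(BJ)/def2-SVP; a reaction energy is the difference between the reactant and the product, each at its lowest located minimum. For this step the calculation gives a reaction energy of 8.1 kcal/mol at B3LYP/def2-SVP and of 6.0 kcal/mol at B3LYP-D3(BJ)/def2-SVP, a shift of -2.1 kcal/mol. Over 211 counted steps of this class, the same change of level shifts the reaction energy by -1.9 kcal/mol in the median, by -2.9 kcal/mol to -0.8 kcal/mol in eight of ten; among those counted, this step lies inside that span. For a further step in this class, take 1.9 kcal/mol off its reaction energy at B3LYP/def2-SVP to estimate the one at B3LYP-D3(BJ)/def2-SVP, give or take 1.1 kcal/mol, that span's farthest reach from its median; it is the shift's spread that the margin measures: how near either level comes to the true value is another matter. For this step the rule yields 8.1 kcal/mol less 1.9 kcal/mol, that is 6.2 kcal/mol, against 6.0 kcal/mol at B3LYP-D3(BJ)/def2-SVP; 0.2 kcal/mol apart, inside the margin.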